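The bonds to make and break carry their labels in this drawing: `C/[CH:5]=[C:1](O)\[C:6](N)=[CH:2]/O>>C[CH:5]1[CH:2](O)[C:6](N)=[C:1]1O`. In this step a carbon-carbon bond forms, a carbon-carbon single bond becomes a double bond and two carbon-carbon double bonds become single bonds; the steps of its class, steps that start from one molecule, taken from a public data set and computed anew, all share this pattern of bonds between the same elements. The class takes in which changing bonds share an atom and leaves out all else in a structure; in size the members go up to 10 non-hydrogen atoms. C2-C5 is the one bond that forms, and it links the two ends of the carbon chain C5, C1, C6, C2. C1-C5 drops to a single bond, C6-C2 drops to a single bond, and C1-C6 rises to a double bond. The reactant is an open-chain diene: its two double bonds, C1-C5 and C6-C2, are joined through the single bond C1-C6. The end carbon C5 bears a methyl group and one hydrogen, and the other end carbon, C2, bears a hydroxyl group and one hydrogen. The inner carbons carry one group each and have no hydrogen: a hydroxyl group on C1 and an amino group on C6. At the saddle point the reacting atoms C1, C2, C5 and C6 form a ring of four atoms. New in the product is a four-membered carbon ring: C5 and C2 now have four single bonds each, and the one double bond of the ring, between C1 and C6, bears the hydroxyl group and the amino group. Barriers from the minimum at the reactant end of the path, in electronic energy, in the gas phase, on geometries optimised at B3LYP-D3(BJ)/def2-SVP. 53.8 kcal/mol at M06-2X/def2-TZVP, 52.0 kcal/mol at ωB97M-V/def2-TZVP: this step's barrier moves by -1.8 kcal/mol between the two. The class's own record, 388 steps computed alike: a median move of -1.5 kcal/mol, eight of ten from -1.9 kcal/mol to -1.1 kcal/mol: this step lies inside that span. The barrier at ωB97M-V/def2-TZVP of a next step computed alike is estimated by its barrier at M06-2X/def2-TZVP with the class's median added, give or take 0.4 kcal/mol: eight of ten or more of the counted steps lay inside. If nothing is added, this step's barrier at M06-2X/def2-TZVP is 1.8 kcal/mol off the one at ωB97M-V/def2-TZVP; once the median is added the distance is 0.3 kcal/mol (the sum: 52.3 kcal/mol): within the allowance. This step is itself among the 388 steps counted.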